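`FC(F)(F)[C:9]1=[C:3](C(F)(F)F)[C@@:6]2(c3ccc(Br)cc3)O[C@@H:4]1[CH:7]=[CH:5]2`

The bonds to break are C6-C3 and C4-C9, and the list of bonds to make is empty: `FC(F)(F)[C:9]1=[C:3](C(F)(F)F)[C@@:6]2(c3ccc(Br)cc3)O[C@@H:4]1[CH:7]=[CH:5]2>>FC(F)(F)[C:9]#[C:3]C(F)(F)F.Brc1ccc(-[c:6]2o[cH:4][cH:7][cH:5]2)cc1`. As drawn, from left to right, this step is a retro-Diels-Alder loss of an alkyne from a 7-oxanorbornadiene to a furan.

The left side is one molecule, `FC(F)(F)[C:9]1=[C:3](C(F)(F)F)[C@:6]2(c3ccc(Br)cc3)[CH:5]=[CH:7][C@H:4]1O2`. Its carbons C9, C3, C6, C5, C7 and C4 make a six-membered ring, and a single oxygen bridges C6 and C4. That ring holds two carbon-carbon double bonds, C9-C3 and C5-C7. C9 and C3 each carry a trifluoromethyl group. C6 is bonded to C3, C5, the bridging oxygen and the para-bromophenyl group, and carries no hydrogen. C4 is bonded to C9, C7, the same oxygen and one hydrogen. C7 and C5 carry one hydrogen each.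

The right side is two separate molecules. One is `FC(F)(F)[C:9]#[C:3]C(F)(F)F`, an alkyne with a trifluoromethyl group on each end. C9-C3, double on the left, is triple here. The other is `Brc1ccc(-[c:6]2[cH:5][cH:7][cH:4]o2)cc1`, a furan, whose five-membered ring is made of the oxygen, C6, C5, C7 and C4. In this ring C6-C5 rises to a double bond, C7-C4 rises to a double bond, and C5-C7 drops to a single bond. C6 and C4 are the two ring carbons bonded to the oxygen. C6 bears the para-bromophenyl group, with the bromine across the benzene ring from C6, and C4 bears a hydrogen.

The comparison is of electronic energies in the gas phase; reaction energies are differences between the separate, relaxed molecules of the two sides; the two levels differ in how the energy is computed, not in the structures: the geometries are those of B3LYP-D3(BJ)/def2-SVP. This step's reaction energy reads 17.4 kcal/mol at M06-2X/def2-TZVP and 23.6 kcal/mol at ωB97M-V/def2-TZVP: the reaction energy shifts by +6.2 kcal/mol. Within the class, over 242 counted steps, the shift has its median at +4.5 kcal/mol; +3.7 kcal/mol to +5.5 kcal/mol holds eight of ten; this step, one of those counted, lies over that span. With a further step of this class in hand, add 4.5 kcal/mol to its reaction energy at M06-2X/def2-TZVP to estimate the one at ωB97M-V/def2-TZVP, with a margin of 1.0 kcal/mol, that span's farthest reach from its median; what the margin covers is the shift's spread among the counted steps, not the error of either level. On this step: 17.4 kcal/mol plus 4.5 kcal/mol gives 21.9 kcal/mol; the value computed at ωB97M-V/def2-TZVP is 23.6 kcal/mol, a gap of 1.7 kcal/mol, outside the margin.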